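Two bonds have to be made in `C1CC1[N+:3](=[CH2:5])[O-:4].c1cncc(C[C:7]#[CH:1])c1>>c1cncc(C[C:7]2=[CH:1][O:4][N:3](C3CC3)[CH2:5]2)c1`: C5-C7 and O4-C1. No bond has to break outright. C5-N3 drops to a single bond, and C7-C1, a triple bond in the alkyne, is a double bond in the product. Reading the left side like any starting material, I see a nitrone with a methylene end at C5, the cyclopropyl ring on N3, a formal plus charge on N3 and a formal minus charge on O4. The alkyne is a terminal one: C1 carries the hydrogen, and C7 carries the methylene link to the pyridine ring. On the right side those charges are gone, and C5, C7, C1, O4 and N3 make up a ring of five atoms.

The step drawn here, read from left to right, is a 1,3-dipolar cycloaddition of a nitrone to an alkyne.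

The saddle point and the minima on both sides were optimised at B3LYP-D3(BJ)/def2-SVP, and at the saddle point the reacting atoms form a ring of five atoms. Every other level here is a single point on those geometries. Three questions stand open for anyone planning around this step. How much does the barrier depend on the level chosen? How high is it at each level? And how large is the reaction energy at each of them?

To keep the bookkeeping straight, the level is B3LYP-D3(BJ)/def2-SVP in the gas phase, the energies are given in electronic energy and a barrier is counted from the separated molecules, unless something else is named. The first single point keeps the functional and changes the basis set: set against B3LYP-D3(BJ)/def2-SVP, B3LYP-D3(BJ)/6-31G(d)//B3LYP-D3(BJ)/def2-SVP moves the barrier, counted from the separated molecules, by 0.9 kcal/mol: the two values count as about the same; both barriers are in electronic energy in the gas phase. The next two change functional and basis set at once. Set against B3LYP-D3(BJ)/def2-SVP, ωB97M-V/def2-TZVP//B3LYP-D3(BJ)/def2-SVP raises the barrier, counted from the separated molecules, by 5.1 kcal/mol; both barriers are in electronic energy in the gas phase. For the last level, set against B3LYP-D3(BJ)/def2-SVP, ωB97X-D/def2-TZVP//B3LYP-D3(BJ)/def2-SVP raises the barrier, counted from the separated molecules, by 6.7 kcal/mol; both barriers are in electronic energy in the gas phase.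

Those were differences, and a plan needs the heights themselves. In the same order of levels, with the saddle point and the minima on both sides kept as optimised at B3LYP-D3(BJ)/def2-SVP, the barrier in electronic energy above the separated molecules in the gas phase comes to 7.8 kcal/mol at B3LYP-D3(BJ)/def2-SVP, 6.9 kcal/mol at B3LYP-D3(BJ)/6-31G(d), 12.9 kcal/mol at ωB97M-V/def2-TZVP and 14.5 kcal/mol at ωB97X-D/def2-TZVP.

Now the energy of the whole step, from the two separated starting materials to the ring product, level by level.

In the calculation, the step has a reaction energy that comes to -51.0 kcal/mol in electronic energy between the separate, relaxed molecules of the two sides at B3LYP-D3(BJ)/def2-SVP in the gas phase. Next in line stands a reaction energy that comes to -53.4 kcal/mol in electronic energy between the separate, relaxed molecules of the two sides at B3LYP-D3(BJ)/6-31G(d)//B3LYP-D3(BJ)/def2-SVP in the gas phase. The third level gives a reaction energy that comes to -51.5 kcal/mol in electronic energy between the separate, relaxed molecules of the two sides at ωB97M-V/def2-TZVP//B3LYP-D3(BJ)/def2-SVP in the gas phase. The fourth level gives a reaction energy that comes to -50.2 kcal/mol in electronic energy between the separate, relaxed molecules of the two sides at ωB97X-D/def2-TZVP//B3LYP-D3(BJ)/def2-SVP in the gas phase.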